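`C[CH:3](C)[C@@:9](C)(O)[C:8](N)=O`

C8-H3 has to be made, and C3-H3 and C9-C8 have to be broken, in `C[CH:3](C)[C@@:9](C)(O)[C:8](N)=O>>C[C:3](C)=[C:9](C)O.N[CH:8]=O`. Start with the left side. C9 carries four groups: a methyl group, a hydroxyl group, the amide carbon C8, and C3. C3 is the middle carbon of an isopropyl group: it holds two methyl groups and H3. C9 is drawn as a stereocentre.

On the right stand two molecules, where one stood on the left. The enol `C[C:3](C)=[C:9](C)O` has C3 and C9 joined by a double bond, with two methyl groups on C3, and a methyl group and the hydroxyl group on C9. Formamide `N[CH:8]=O` has C8 with its nitrogen and its oxygen, and the former H3 now sits on C8. So C9-C3 rises to a double bond, and C9 is a stereocentre no longer.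

As a bench chemist reads the scheme, H3 has to get from C3 over to C8, and C8 has to come away from C9, in the same step. The methyl groups, the hydroxyl group and the nitrogen stay where they are. The reacting atoms are C3, H3, C8 and C9, and at the transition state they form a ring of four atoms. Three corners of that ring are carbon and one is H3.

The drawing says what has moved and leaves the route open. That gives me three things to ask. Where on the path does the transition state lie? How high is it? Do the bonds change together, or one after the other?

Two conventions come with the numbers. For the energies, unless something else is named, an energy here is an electronic energy at B3LYP-D3(BJ)/def2-SVP in the gas phase, and a barrier is counted from the minimum at the reactant end of the path. The bond orders are of Wiberg's kind, in the IAO basis and the charges are IAO charges.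

Take the position of the transition state. The transition state lies at 41% of the stretch of the path in which the bonds change, and judged by how far the bond changes have come, the transition state is central. At that spot the thing to look at is H3, caught between C3 and C8, and the bond C9-C8 beside it. 41% into the stretch of the path in which the bonds change, the electronic energy at B3LYP-D3(BJ)/def2-SVP in the gas phase stands at 89.4 kcal/mol above the minimum at the reactant end of the path; C8-H3 is 1.24 Å long (bond order 0.61), C3-H3 is 1.63 Å long (0.24), C9-C8 is 1.69 Å long (0.70). The height of that climb comes out as a barrier of 89.4 kcal/mol in electronic energy above the minimum at the reactant end of the path at B3LYP-D3(BJ)/def2-SVP in the gas phase, beside a barrier of 91.2 kcal/mol in electronic energy above the minimum at the reactant end of the path at ωB97M-V/def2-TZVP//B3LYP-D3(BJ)/def2-SVP in the gas phase.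

Now the timing of the bonds. Along the path the bonds change in one stage. For the new bond, along the path C8-H3 changes before C9-C8. For the bond that H3 leaves, along the path C9-C8 lags behind C3-H3.

Go on to the close of the stretch of bond change. What to look at there is the link between C9 and C8, and the former H3 on C8. 100% into the stretch of the path in which the bonds change, the electronic energy at B3LYP-D3(BJ)/def2-SVP in the gas phase stands at 42.2 kcal/mol above the minimum at the reactant end of the path; C8-H3 is 1.11 Å long (bond order 0.88), C3-H3 is 2.20 Å long (0.00), C9-C8 is 2.27 Å long (0.12). At 100% of that stretch the path is not yet at its end: the energy there lies 28.1 kcal/mol above the minimum at the product end of the path. The calculation gives a 14.1 kcal/mol reaction energy in electronic energy between the minima at the two ends of the path at B3LYP-D3(BJ)/def2-SVP in the gas phase.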